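`N#CC[N:8]=[N+:9]=[N-:6].CC(=O)O[CH:7]=[CH2:5]`

The ring of atoms in which the bonds change is made up, at the saddle point, of the five reacting atoms N8, N9, N6, C5 and C7, and the step that brings them into it is `N#CC[N:8]=[N+:9]=[N-:6].CC(=O)O[CH:7]=[CH2:5]>>CC(=O)O[C@H:7]1[N:8](CC#N)[N:9]=[N:6][CH2:5]1`.

The step drawn here, read from left to right, is a 1,3-dipolar cycloaddition of an azide to an alkene.

What are the two molecules? The azide is `N#CC[N:8]=[N+:9]=[N-:6]`, cyanomethyl azide. Its three nitrogens form a chain, N8, N9 and N6, drawn with a formal plus charge on the central N9 and a formal minus charge on the terminal N6. The alkene is `[CH2:5]=[CH:7]OC(C)=O`, vinyl acetate, whose two alkene carbons are C7 and C5.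

Which atoms meet? The two ends of the nitrogen chain go to the two alkene carbons. N8 meets C7, and N6 meets C5. Two bonds form: N8-C7 and N6-C5.

What becomes of the bonds already there? No bond breaks as drawn, and no atom leaves. N8-N9 drops to a single bond. C7-C5 drops to a single bond. N9-N6 is drawn as a double bond in the azide and again in the product.

What sits on the reacting atoms? N8 carries the cyanomethyl group: a methylene carbon bound directly to N8, with the cyano group on that methylene. C7 carries one hydrogen and the acetate oxygen, and the carbonyl carbon of the ester stands on that oxygen. C5 is a methylene end and carries only its two hydrogens. N9 and N6 carry no group at all.

What does the product look like? C5 stays bound to C7 and gains N6 as a neighbour, so the nitrogen chain and the two carbons close into one ring. C7 now has four different neighbours, namely hydrogen, the acetate oxygen, N8 and C5, and it is drawn as a stereocentre. N8 has three neighbours: N9, C7 and the methylene of the cyanomethyl group. The formal charges of the azide are gone from the drawn product, and the acetate and the cyanomethyl group stand on neighbouring ring atoms, C7 and N8.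

A bond's progress is the share made of its change in Wiberg bond order from end to end of the path; the energies, electronic, in the gas phase, at B3LYP-D3(BJ)/def2-SVP, count from the complex of the two partners. The barrier comes to 16.4 kcal/mol, the reaction energy to -27.1 kcal/mol. At the saddle point N8-C7 measures 2.21 Å (bond order 0.28) and N6-C5 measures 2.08 Å (bond order 0.40).

There the two forming bonds have come 34% of their way on the mean; in its class, 434 steps computed alike, the median is 35% and eight of ten lie between 26% and 39%: this step lies inside that span. Up to a reaction energy of -21.0 kcal/mol, their median, these steps make up the more downhill half, with saddle points at a median of 34%; the other half at 37%: in this class the bonds have come less far at the saddle points of the more downhill steps; this step is of the more downhill half. Three classes computed alike, in the order of their median reaction energies, each with that median and with the median of how far the bonds have come at its saddle points: an addition of a singlet carbene to an alkyne (a cyclopropene forms), 45 steps: -66.8 kcal/mol, 26%; this step's class, 434 steps: -21.0 kcal/mol, 35%; a Nazarov cyclisation, 34 steps: -2.8 kcal/mol, 45%. Within 9 points of the median of this step's class: there lie eight of ten or more of its steps, and so much a next step of the class has to allow for; less far the more downhill that next step is.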